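I start with the drawing of `COC(=O)[C@@H]1C[C@H:7]2[N:2]=[N:8][C@:1]1(C)[N:5]=[N:6]2`. C1 carries a methyl group and has no hydrogen. C7 carries one hydrogen. C1 is also bonded to the ring carbon that holds the ester group, so the ester group sits one atom away from C1. C7 is bonded to a methylene carbon. That methylene carbon and the ester-bearing carbon form one bridge between C1 and C7. Two more bridges join the same two atoms, each made of two nitrogens: N8 and N2 on one side, N5 and N6 on the other. Each ring as drawn has six atoms.

Now the other side of the arrow. I see `COC(=O)[C@@H]1C[CH:7]=[N:2][N:8]=[C:1]1C` and `[N:6]#[N:5]`. The nitrogen pair N5 and N6 has left the bicycle. I write down the bond changes. C1-N5 breaks. N6-C7 breaks. N5-N6 rises to a triple bond. C1-N8 rises to a double bond. C7-N2 rises to a double bond. N2-N8 drops to a single bond. The ester-bearing carbon and the methylene carbon keep their bonds, and the remaining ring has six atoms.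

That settles the structures. The saddle point of this step and the minima on both sides were optimised at B3LYP-D3(BJ)/def2-SVP. Every other level here is a single point on those geometries. What does going to another level do to the barrier? How high is the barrier at each level? What follows is electronic energy at B3LYP-D3(BJ)/def2-SVP in the gas phase wherever nothing else is named, with each barrier counted from the reactant at its lowest located minimum.

I take the single points in turn. In electronic energy in the gas phase, the change from B3LYP-D3(BJ)/def2-SVP to PBE0-D3(BJ)/def2-SVP//B3LYP-D3(BJ)/def2-SVP raises the barrier, counted from the reactant at its lowest located minimum, by 3.3 kcal/mol. For the second single point, in electronic energy in the gas phase, the change from B3LYP-D3(BJ)/def2-SVP to PBE0-D3(BJ)/def2-TZVP//B3LYP-D3(BJ)/def2-SVP raises the barrier, counted from the reactant at its lowest located minimum, by 2.7 kcal/mol.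

Now I write down the barriers themselves. On the geometries optimised at B3LYP-D3(BJ)/def2-SVP, the saddle point's and those of the minima on both sides, the barrier in electronic energy above the reactant at its lowest located minimum in the gas phase comes to 9.3 kcal/mol at B3LYP-D3(BJ)/def2-SVP, 12.7 kcal/mol at PBE0-D3(BJ)/def2-SVP and 12.0 kcal/mol at PBE0-D3(BJ)/def2-TZVP.

One question remains: what energy lies between the two sides of the arrow? For `COC(=O)[C@@H]1C[C@H]2N=N[C@]1(C)N=N2` going to its two products, the calculation has a -33.6 kcal/mol reaction energy in electronic energy between the separate, relaxed molecules of the two sides at B3LYP-D3(BJ)/def2-SVP in the gas phase. Beside that I put a -25.7 kcal/mol reaction energy in electronic energy between the separate, relaxed molecules of the two sides at PBE0-D3(BJ)/def2-SVP//B3LYP-D3(BJ)/def2-SVP in the gas phase. The third entry is a -28.9 kcal/mol reaction energy in electronic energy between the separate, relaxed molecules of the two sides at PBE0-D3(BJ)/def2-TZVP//B3LYP-D3(BJ)/def2-SVP in the gas phase. Outside that comparison, ωB97M-V/def2-TZVP, which benchmarks usually find more accurate, gives this step a reaction energy of -36.8 kcal/mol on the same geometries.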